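On seeing `[H]/N=[CH:6]/[CH:3](N)[C:9](=O)[OH:1]` next to its two fragments, `N[CH:3]=[C:9]=O` and `[H]/N=[CH:6]/[OH:1]`, the forecaster thought of a fragmentation through a four-membered ring. The ring is made of O1, C9, C3 and C6. The hydroxyl oxygen O1 leaves the carboxyl carbon C9 and goes over to the imine carbon C6. In the labels of the drawing, C9-O1 breaks, C6-O1 forms and C3-C6 breaks.

How costly should such a step be? The forecaster reasoned that an oxygen transfer across a ring of four atoms would be intrinsically expensive. It thought that the amino group on C3 and the imine nitrogen next to C6 could take up some of the developing charge, and that this would soften the barrier somewhat. From these two considerations the forecaster guessed its barrier.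

Where on the path should the saddle point lie? The forecaster argued that two single bonds would be given up for one new bond. It reasoned that two separate molecules would result, so that the step should be strongly uphill. It therefore expected a transition state that looks like the products. C9-O1 was expected to be largely broken there, and C6-O1 was expected to be fairly well formed.

What does the geometry of the saddle point look like? The reacting atoms form the ring of four atoms, and the calculation gives 1.50 Å for C6-O1 and 1.70 Å for C3-C6 and 2.15 Å for C9-O1 at the transition state. For reference, the calculation gives a C9-O1 distance of 1.35 Å at the reactant end of the path and a C3-C6 distance of 1.52 Å. The new bond ends at a C6-O1 distance of 1.32 Å at the product end of the path. The stationary point has a single imaginary frequency of 430i cm-1, and within that mode C9-O1 makes up 56% of the stretching of the three forming and breaking bonds in the imaginary mode.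

How far has each bond changed? A word on terms: by bond order is meant the Wiberg bond order in the IAO basis, by charge the IAO charge, at B3LYP-D3(BJ)/def2-SVP. According to the calculation, C9-O1 has covered 82% of the way to its product bond order at the transition state, and C6-O1 has covered 67% of the way to its product bond order. For the carbon-carbon bond, C3-C6 has covered 29% of the way to its product bond order. On the two breaking bonds, the bond order of C9-O1 at the transition state, 0.19, is smaller than that of C3-C6, 0.69. On the average over the ring, the three forming and breaking bonds have made 59% of their change in bond order on average at the transition state.

In which sequence do the bonds move? The calculation finds that the path runs in one stage. Within it, along the path C9-O1 changes before C3-C6, and along the path C3-C6 lags behind C6-O1.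

Does charge build up on the ring atoms? On the migrating oxygen the calculation gives a charge of -0.47 e on O1 at the reactant end of the path and a charge of -0.56 e on O1 at the transition state. On the imine carbon it gives a charge of 0.04 e on C6 at the reactant end of the path and a charge of 0.19 e on C6 at the transition state.

How high is the barrier? For what comes now, energies are given in electronic energy at ωB97M-V/def2-TZVP//B3LYP-D3(BJ)/def2-SVP in the gas phase, unless something else is named, and a barrier is counted from the minimum at the reactant end of the path. The calculation gives an 80.4 kcal/mol barrier in electronic energy above the minimum at the reactant end of the path at ωB97M-V/def2-TZVP//B3LYP-D3(BJ)/def2-SVP in the gas phase. Across the three functionals, on this one geometry the barrier in electronic energy above the minimum at the reactant end of the path in the gas phase comes to 80.5 kcal/mol at B3LYP-D3(BJ)/def2-SVP, 82.0 kcal/mol at M06-2X/def2-TZVP and 80.4 kcal/mol at ωB97M-V/def2-TZVP. The two fragments are reached with a reaction energy of 29.3 kcal/mol in electronic energy between the minima at the two ends of the path at ωB97M-V/def2-TZVP//B3LYP-D3(BJ)/def2-SVP in the gas phase.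

What became of the guesses? On the height of the climb: the blind forecast of 62.0 kcal/mol for the barrier in electronic energy above the minimum at the reactant end of the path at ωB97M-V/def2-TZVP//B3LYP-D3(BJ)/def2-SVP in the gas phase came out 18.4 kcal/mol too low. On the place of the saddle point along the path: the blind forecast that the transition state would be late does not hold: this is a central transition state. On the new bond to oxygen: the blind forecast of 1.78 Å for C6-O1 at the transition state came out 0.28 Å too long. On the bond that oxygen gives up: the forecast of 1.98 Å for C9-O1 came out 0.17 Å too short.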